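`C=C[N:2]=[N+:8]=[N-:9].C[C:4](C(=O)C(F)(F)F)=[CH2:3]`

Question: what happens to the bonds N2-C4, N9-C3, N2-N8 and C4-C3 in the step `C=C[N:2]=[N+:8]=[N-:9].C[C:4](C(=O)C(F)(F)F)=[CH2:3]>>C=C[N:2]1[N:8]=[N:9][CH2:3][C@:4]1(C)C(=O)C(F)(F)F`, and how is its reaction energy corrected from one kind of energy to another? The step drawn here, read from left to right, is a 1,3-dipolar cycloaddition of an azide to an alkene.

N2-C4 and N9-C3 are the two bonds that have to be made. No link between two atoms is broken outright: N2-N8 drops to a single bond, and C4-C3 drops to a single bond. On the left stand two molecules. One is an azide, a chain of N2, N8 and N9 with a positive formal charge on N8 and a negative one on N9, and N2 carries a vinyl group. The other is an alkene whose C3 is a methylene end and whose C4 carries a methyl group and a trifluoroacetyl group, a ketone carbonyl capped by a trifluoromethyl group. The drawing pairs the azide end bearing the vinyl group with the alkene carbon bearing these two substituents. On the right stands one molecule, built on a five-membered ring of N2, N8, N9, C3 and C4. Both formal charges are gone from it. C4 is now a stereocentre, drawn with one configuration.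

A single level serves throughout, B3LYP-D3(BJ)/def2-SVP in the gas phase, for geometries and harmonic frequencies too; in this class two molecules become one; both reaction energies are differences between the separate, relaxed molecules of the two sides, product side less reactant side; each species counts as an ideal gas at 1 atm, 298.15 K. This step's reaction energy: -25.1 kcal/mol in electronic energy, -7.6 kcal/mol in free energy; the correction is +17.5 kcal/mol. +14.9 kcal/mol is the entropy term by itself: two freely moving molecules have become one, which trades translation and rotation for vibration; zero-point energy and thermal enthalpy make up the other +2.6 kcal/mol of the correction. Over all 22,021 computed steps in which two molecules become one, whatever their class, none larger than 28 non-hydrogen atoms, around a median of +18.1 kcal/mol, four in five of the corrections lie from +16.1 kcal/mol to +19.7 kcal/mol; where no class is known, add 18.1 kcal/mol to the electronic reaction energy and keep a margin of 2.0 kcal/mol. That margin comes from the classes counted, most of them cycloadditions, and does not hold for every class: many steps that join two molecules add only about 15 kcal/mol. Among 636 counted steps of this class the median correction is +17.5 kcal/mol; +16.6 kcal/mol to +18.5 kcal/mol holds four in five; the step told here stands inside that range. On a further step of the class the estimate of the reaction energy in free energy is its electronic reaction energy plus 17.5 kcal/mol, give or take 1.0 kcal/mol, as far as that range reaches from the median; both margins are on the correction between the two kinds of energy, neither on the level's own error. The coarser rule, worked on this step, gives -7.0 kcal/mol where the calculation has -7.6 kcal/mol: 0.6 kcal/mol apart, inside the coarser rule's margin of 2.0 kcal/mol. The class's rule on this step: -25.1 kcal/mol plus 17.5 kcal/mol gives -7.6 kcal/mol, which is the computed value to the tenth; the nearer estimate is the class's.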